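Which bonds have to be made and broken in `COC(=O)[C:7](/[CH:2]=[N:4]/c1ccncc1)=[N+:6]=[N-:1]>>COC(=O)[c:7]1[cH:2][n:4](-c2ccncc2)[n:1][n:6]1`, and what stands at the reacting atoms as drawn? The step drawn here, read from left to right, is a ring closure of an alpha-diazoimine to a 1,2,3-triazole. N4-N1 is the one bond that forms, and it closes the ring; no bond breaks outright. The reactant is a methyl ester whose alpha carbon, C7, is the diazo carbon: C7 carries the ester group, a double bond to N6 and a single bond to C2. N6 bears a formal positive charge and the terminal N1 a formal negative charge, and N6-N1 is the double bond drawn between them. C2 carries one hydrogen and is the carbon of the imine, with N4-C2 as its double bond. N4 carries a pyridine ring, joined through the ring carbon opposite the pyridine nitrogen. The product is a neutral molecule whose five-membered ring runs C7, C2, N4, N1, N6 and back to C7, and N1 and N6 carry no formal charge in it. With that ring written in alternating bonds, C2-C7 gains double-bond character, and N4-C2 and C7-N6 each drop to a single bond. N4 then carries three single bonds, to C2, to N1 and to the pyridine ring. The geometries are those optimised in the gas phase, and a solvent model enters by single-point energies on them; every barrier here is an electronic energy at B3LYP-D3(BJ)/def2-SVP; the zero of every barrier is the reactant at its lowest located minimum. For this step a barrier of 8.1 kcal/mol in a conductor-like polarizable continuum model of acetonitrile stands beside one of 7.4 kcal/mol in the SMD (solvation model based on density) continuum model of acetonitrile, a shift of -0.7 kcal/mol with the change of model. Looking at all 92 counted steps of this class, the shift of the barrier has -0.6 kcal/mol as its median and -0.7 kcal/mol to -0.4 kcal/mol as the span of eight in ten; this step belongs to those counted and lies at the lower edge of that span. Turning to a further step of this class, the class's rule gives that step's barrier in the SMD model of acetonitrile as the one in the conductor-like model of acetonitrile less 0.6 kcal/mol, in most cases within 0.2 kcal/mol, the farthest that the span runs from its median; the margin takes up the spread of the shift: how near a continuum model comes to a real solvent is another matter. Taking this step as the case, 8.1 kcal/mol less 0.6 kcal/mol is 7.5 kcal/mol, while the SMD model of acetonitrile gives 7.4 kcal/mol; the two lie 0.1 kcal/mol apart, inside the margin; without the 0.6 kcal/mol of the rule the gap is 0.7 kcal/mol.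

How often such an estimate holds was counted on some computed cases of the class; for further cases it may hold less often.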